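I start with the ring of the reacting atoms at the saddle point of `C/[CH:7]=[CH:4]/[CH:1]=[CH:8]/Cl.CN(C)C(=O)C[CH:6]=[O:3]>>CN(C)C(=O)C[C@@H:6]1[C@@H:8](Cl)[CH:1]=[CH:4][C@@H:7](C)[O:3]1`: six atoms, in the order C6, C8, C1, C4, C7, O3.

As drawn, from left to right, this step is a hetero-Diels-Alder reaction of a diene with a heterodienophile.

Now I read the structures. C8 carries the chlorine. C7 carries the methyl group. C6 is the aldehyde carbon, and its methylene group leads to the dimethylamide group. Two bonds form: C8-C6 and C7-O3. C6-O3 drops to a single bond. C4-C7 drops to a single bond. C8-C1 drops to a single bond. C1-C4 rises to a double bond.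

That settles the bonds. Three questions stay open. How high is the barrier? What is the reaction energy? How far do these numbers differ from level to level?

I need the level of the structures next. The saddle point and the minima on both sides were optimised at B3LYP-D3(BJ)/def2-SVP in gas phase. Every other level I take up is a single point on those geometries.

Here the level is B3LYP-D3(BJ)/def2-SVP in the gas phase, energies are told in electronic energy and a barrier is measured from the separated molecules, save where something else is named. The calculation gives a 12.4 kcal/mol barrier at B3LYP-D3(BJ)/def2-SVP in the gas phase, in electronic energy, above the separated molecules. For the two sides of the step I write down a reaction energy of -27.8 kcal/mol at B3LYP-D3(BJ)/def2-SVP in the gas phase, in electronic energy, between the separate, relaxed molecules of the two sides.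

I keep the functional and change the basis set. On the same geometries I get a 12.7 kcal/mol barrier at B3LYP-D3(BJ)/6-31G(d)//B3LYP-D3(BJ)/def2-SVP in the gas phase, in electronic energy, above the separated molecules. Its energy for the whole step is a reaction energy of -27.2 kcal/mol at B3LYP-D3(BJ)/6-31G(d)//B3LYP-D3(BJ)/def2-SVP in the gas phase, in electronic energy, between the separate, relaxed molecules of the two sides. In electronic energy in the gas phase, the change from B3LYP-D3(BJ)/def2-SVP to B3LYP-D3(BJ)/6-31G(d)//B3LYP-D3(BJ)/def2-SVP moves the barrier, counted from the separated molecules, by 0.3 kcal/mol: the two values count as about the same.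

Now the basis set stays and the functional changes. I note a 15.6 kcal/mol barrier at M06-2X/6-31G(d)//B3LYP-D3(BJ)/def2-SVP in the gas phase, in electronic energy, above the separated molecules. Beside it I put a reaction energy of -34.3 kcal/mol at M06-2X/6-31G(d)//B3LYP-D3(BJ)/def2-SVP in the gas phase, in electronic energy, between the separate, relaxed molecules of the two sides. In electronic energy in the gas phase, the change from B3LYP-D3(BJ)/def2-SVP to M06-2X/6-31G(d)//B3LYP-D3(BJ)/def2-SVP raises the barrier, counted from the separated molecules, by 3.2 kcal/mol.

I go back to the basis set of the optimisation, with another functional. Here I have an 11.0 kcal/mol barrier at PBE0-D3(BJ)/def2-SVP//B3LYP-D3(BJ)/def2-SVP in the gas phase, in electronic energy, above the separated molecules. The two sides are separated by a reaction energy of -35.5 kcal/mol at PBE0-D3(BJ)/def2-SVP//B3LYP-D3(BJ)/def2-SVP in the gas phase, in electronic energy, between the separate, relaxed molecules of the two sides. In electronic energy in the gas phase, the change from B3LYP-D3(BJ)/def2-SVP to PBE0-D3(BJ)/def2-SVP//B3LYP-D3(BJ)/def2-SVP lowers the barrier, counted from the separated molecules, by 1.4 kcal/mol.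

I hold that functional and change the basis set once again. On those geometries I find a 16.1 kcal/mol barrier at PBE0-D3(BJ)/def2-TZVP//B3LYP-D3(BJ)/def2-SVP in the gas phase, in electronic energy, above the separated molecules. Next to that I record a reaction energy of -29.7 kcal/mol at PBE0-D3(BJ)/def2-TZVP//B3LYP-D3(BJ)/def2-SVP in the gas phase, in electronic energy, between the separate, relaxed molecules of the two sides. In electronic energy in the gas phase, the change from B3LYP-D3(BJ)/def2-SVP to PBE0-D3(BJ)/def2-TZVP//B3LYP-D3(BJ)/def2-SVP raises the barrier, counted from the separated molecules, by 3.7 kcal/mol.

One functional remains, on the basis set of the optimisation. I read off a 16.3 kcal/mol barrier at ωB97X-D/def2-SVP//B3LYP-D3(BJ)/def2-SVP in the gas phase, in electronic energy, above the separated molecules. For the whole step I take a reaction energy of -33.0 kcal/mol at ωB97X-D/def2-SVP//B3LYP-D3(BJ)/def2-SVP in the gas phase, in electronic energy, between the separate, relaxed molecules of the two sides. In electronic energy in the gas phase, the change from B3LYP-D3(BJ)/def2-SVP to ωB97X-D/def2-SVP//B3LYP-D3(BJ)/def2-SVP raises the barrier, counted from the separated molecules, by 3.9 kcal/mol.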